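`FC(F)(F)CCC(=O)N1CCC(c2c[n:5]cc(c2)F)CC1.[CH3:6][Br:1]`

A: The bonds to watch are N5-C6 and C6-Br1, in `FC(F)(F)CCC(=O)N1CCC(c2c[n:5]cc(c2)F)CC1.[CH3:6][Br:1]>>Fc1c[n+:5]([CH3:6])cc(C2CCN(CC2)C(=O)CCC(F)(F)F)c1.[Br-:1]`. N5-C6 forms and C6-Br1 breaks.

B: What sits on the atoms involved?

A: C6 is the carbon of the bromomethane and carries three hydrogens besides Br1. N5 is the ring nitrogen of the substrate. That heteroarene ring has six members. Both ring carbons beside N5 bear hydrogen, and the fluorine and the saturated ring stand one atom further on, one on each side. The saturated ring also has six members, and its nitrogen carries the acyl chain with the trifluoromethyl group.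

B: And the formal charges on the right?

A: N5 is positive in the product, and the bromide is negative. The change drawn is a displacement of halide from an alkyl halide by the ring nitrogen of a pyridine-type heteroarene.

B: What are the two bond lengths when each bond is intact?

A: The computation finds C6-Br1 measuring 1.94 Å at the path's start and N5-C6 at 1.50 Å at the product end of the path.

B: How long are both bonds at the saddle point?

A: The computed structure shows N5-C6 at 1.88 Å and C6-Br1 at 2.50 Å at the transition state.

B: How much bonding does each one carry there?

A: Bond orders (Wiberg) and charges come from GFN2-xTB. The saddle point shows an N5-C6 bond order of 0.43 at the saddle point and a C6-Br1 bond order of 0.51.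

B: Which partner gives electrons?

A: The substrate has given up charge at the transition state, and the bromomethane has taken up charge at the saddle point.

B: How high does the barrier lie, then?

A: The measure is gas-phase electronic energy, from the separate molecules, save where noted. The neural network potential OrbMol v2 provided both energies and geometries. For this step the climb comes out as a 30.2 kcal/mol barrier. The path began from a single initial conformer. The potential stands in for ωB97M-V/def2-TZVPD.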